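When `COC(=O)C[N+:6](=[CH2:5])[O-:8]` meets `CCOC[C:7]#[CH:2]`, which alkyne carbon ends up bonded to the oxygen?

Start with what the drawings give. One molecule is a nitrone: C5 is a methylene end, double-bonded to N6, and N6 also holds O8 and the side chain that ends in the methyl ester. Nitrogen carries a formal plus charge and oxygen a formal minus. The other molecule is a terminal alkyne: C2 carries the hydrogen, and C7 carries the ethoxymethyl group. C5 and O8 are the two atoms that take up new partners, C2 and C7 the two that receive them. There are two ways to pair them.

The substituted carbon at carbon path goes like this: `COC(=O)C[N+:6](=[CH2:5])[O-:8].CCOC[C:7]#[CH:2]>>CCOC[C:7]1=[CH:2][O:8][N:6](CC(=O)OC)[CH2:5]1`. Here C5-C7 forms and O8-C2 forms, which puts the ring carbon with the ethoxymethyl group on the methylene carbon and the hydrogen-bearing carbon on oxygen. The substituted carbon at oxygen path swaps the partners: `COC(=O)C[N+:6](=[CH2:5])[O-:8].CCOC[C:7]#[CH:2]>>CCOC[C:7]1=[CH:2][CH2:5][N:6](CC(=O)OC)[O:8]1`. Here C5-C2 forms and O8-C7 forms, and the substituted carbon now sits on oxygen. Each product holds a five-membered ring of C5, N6, O8 and the two alkyne carbons. On either path C5-N6 drops to a single bond, and the triple bond between C2 and C7 ends as a ring double bond.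

Three questions stay open. How far have the new bonds come at each transition state? How high is each barrier? And where do the two transition states differ?

For the bond changes, charges are IAO charges and bond orders are Wiberg bond orders in the IAO basis, at B3LYP-D3(BJ)/def2-SVP. Take the substituted carbon at carbon path, where the reacting atoms form a ring of five atoms at the transition state. C5-C7 stands at 32% of its change in bond order at the transition state of the substituted carbon at carbon path, and O8-C2 stands at 29% of its change in bond order. Has one of the two bonds come further? At the transition state of the substituted carbon at carbon path, C5-C7 and O8-C2 are about equally far along.

The substituted carbon at oxygen path also has a ring of five reacting atoms, with the partners swapped. C5-C2 stands at 34% of its change in bond order at the transition state of the substituted carbon at oxygen path, and O8-C7 stands at 25% of its change in bond order. Where do the two structures stand on the way from reactants to product? The transition state is early in both paths.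

Now the heights. Unless the sentence names something else, read every energy as electronic energy at ωB97M-V/def2-TZVP on geometries from B3LYP-D3(BJ)/def2-SVP in the gas phase and every barrier as measured from the separated molecules. For the two barriers, the barrier in electronic energy above the separated molecules at ωB97M-V/def2-TZVP//B3LYP-D3(BJ)/def2-SVP in the gas phase on the substituted carbon at carbon path, 10.0 kcal/mol, and that on the substituted carbon at oxygen path, 10.2 kcal/mol, are about the same. Put as a gap, the barrier in electronic energy above the separated molecules at ωB97M-V/def2-TZVP//B3LYP-D3(BJ)/def2-SVP in the gas phase of the substituted carbon at oxygen path and that of the substituted carbon at carbon path lie 0.2 kcal/mol apart, which counts as about the same. On the question from the top, the substituted carbon at carbon path and the substituted carbon at oxygen path lie too close to name a winner.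

What tells the two transition states apart? Start with the nitrone atoms. O8 takes a new carbon partner on each path. The charge on O8 at the transition state of the substituted carbon at carbon path, -0.42 e, is more positive than that at the transition state of the substituted carbon at oxygen path, -0.45 e. C5 is the other reacting end of the nitrone. The charge on C5 at the transition state of the substituted carbon at carbon path, -0.19 e, and that at the transition state of the substituted carbon at oxygen path, -0.18 e, are about the same.

The alkyne atoms need reading path by path, each with its own partner. One pairing carries -0.10 e on C7 at the transition state of the substituted carbon at carbon path and -0.17 e on C2. The other pairing carries 0.00 e on C7 at the transition state of the substituted carbon at oxygen path and -0.26 e on C2.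

The two products differ in where the substituted carbon sits in the ring. The reaction energy in electronic energy between the separate, relaxed molecules of the two sides at ωB97M-V/def2-TZVP//B3LYP-D3(BJ)/def2-SVP in the gas phase on the substituted carbon at carbon path, -53.1 kcal/mol, is higher than that on the substituted carbon at oxygen path, -55.1 kcal/mol.

One more pair of barriers remains to set beside those above: the barrier in electronic energy above the separated molecules at B3LYP-D3(BJ)/def2-SVP in the gas phase on the substituted carbon at carbon path, 3.5 kcal/mol, and that on the substituted carbon at oxygen path, 3.0 kcal/mol, are about the same.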